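The structures of `C[S@:1](=[O:3])[CH2:4][CH2:5]c1ccccn1>>C[S:1][OH:3].c1ccc([CH:5]=[CH2:4])nc1` put a methyl group and the oxygen O3 on the sulfur S1, and they put a pyridine ring, joined through the carbon next to its nitrogen, on C5, the neighbour of the methylene carbon C4. C5 also bears H5. As drawn, H5-O3 forms, H5-C5 breaks and C4-S1 breaks, S1-O3 drops to a single bond, and the carbon-carbon bond between C4 and C5 rises to a double bond in the vinylpyridine on the right. As drawn, from left to right, this step is a sulfoxide syn elimination.

The forecaster reasoned that partial carbanion character at C5 would spread into the pyridine ring. It expected the emerging alkene to be conjugated with that ring. The forecaster concluded that both effects would put the barrier below that of a plain alkyl sulfoxide. The forecaster judged the sulfenic acid to be a rather unstable fragment. It reasoned that the conjugation gained would only partly compensate for the lost sulfoxide bond. It concluded that the products would lie above the reactant.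

What remains is how high the saddle point between these two sides lies. The level is ωB97M-V/def2-TZVP//B3LYP-D3(BJ)/def2-SVP in the gas phase and the energies are given in electronic energy, unless something else is named; a barrier is counted from the reactant at its lowest located minimum. The calculation finds a barrier in electronic energy above the reactant at its lowest located minimum at ωB97M-V/def2-TZVP//B3LYP-D3(BJ)/def2-SVP in the gas phase that comes to 32.3 kcal/mol. The blind forecast of 28.0 kcal/mol for the barrier in electronic energy above the reactant at its lowest located minimum at ωB97M-V/def2-TZVP//B3LYP-D3(BJ)/def2-SVP in the gas phase came out 4.3 kcal/mol too low.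

The same saddle point can be quoted in several kinds of energy, beginning from the one just given. Next along the line comes a barrier in electronic energy with zero-point energy above the reactant at its lowest located minimum at ωB97M-V/def2-TZVP//B3LYP-D3(BJ)/def2-SVP in the gas phase that comes to 28.3 kcal/mol. One step on stands a barrier in enthalpy above the reactant at its lowest located minimum at ωB97M-V/def2-TZVP//B3LYP-D3(BJ)/def2-SVP in the gas phase that comes to 28.3 kcal/mol. The free energy of activation is the difference in Gibbs free energy between the saddle point and the reactant, the quantity that enters a rate expression. Here the calculation has a barrier in free energy (harmonic, 1 atm) above the reactant at its lowest located minimum at ωB97M-V/def2-TZVP//B3LYP-D3(BJ)/def2-SVP in the gas phase that comes to 28.4 kcal/mol. Beside it stands a barrier in free energy (harmonic, 1 M) above the reactant at its lowest located minimum at ωB97M-V/def2-TZVP//B3LYP-D3(BJ)/def2-SVP in the gas phase that comes to 28.4 kcal/mol. The low-mode treatment brings a barrier in free energy (low modes after Grimme, 1 atm) above the reactant at its lowest located minimum at ωB97M-V/def2-TZVP//B3LYP-D3(BJ)/def2-SVP in the gas phase that comes to 28.4 kcal/mol and a barrier in free energy (low modes after Grimme, 1 M) above the reactant at its lowest located minimum at ωB97M-V/def2-TZVP//B3LYP-D3(BJ)/def2-SVP in the gas phase that comes to 28.4 kcal/mol.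

The geometries can stay fixed while the method changes. Turning to that comparison, keeping the structures of the saddle point and of the minima on both sides as B3LYP-D3(BJ)/def2-SVP gave them, the barrier in electronic energy above the reactant at its lowest located minimum in the gas phase is 21.6 kcal/mol at B3LYP-D3(BJ)/def2-SVP, 24.9 kcal/mol at B3LYP/6-31G(d), 26.0 kcal/mol at B3LYP-D3(BJ)/6-31G(d), 28.8 kcal/mol at PBE0-D3(BJ)/def2-TZVP and 32.3 kcal/mol at ωB97M-V/def2-TZVP. Going from B3LYP-D3(BJ)/def2-SVP to B3LYP/6-31G(d)//B3LYP-D3(BJ)/def2-SVP, in electronic energy in the gas phase, raises the barrier, counted from the reactant at its lowest located minimum, by 3.3 kcal/mol. Likewise, going from B3LYP-D3(BJ)/def2-SVP to B3LYP-D3(BJ)/6-31G(d)//B3LYP-D3(BJ)/def2-SVP, in electronic energy in the gas phase, raises the barrier, counted from the reactant at its lowest located minimum, by 4.4 kcal/mol. Lastly among the methods, going from B3LYP-D3(BJ)/def2-SVP to PBE0-D3(BJ)/def2-TZVP//B3LYP-D3(BJ)/def2-SVP, in electronic energy in the gas phase, raises the barrier, counted from the reactant at its lowest located minimum, by 7.2 kcal/mol.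

Continuum models offer one further variation. Going from the gas phase to a conductor-like polarizable continuum model of acetonitrile at B3LYP-D3(BJ)/def2-SVP, in electronic energy, raises the barrier, counted from the reactant at its lowest located minimum, by 2.0 kcal/mol, and going from the gas phase to the SMD (solvation model based on density) continuum model of acetonitrile at B3LYP-D3(BJ)/def2-SVP, in electronic energy, raises the barrier, counted from the reactant at its lowest located minimum, by 1.1 kcal/mol. Going from the gas phase to a conductor-like polarizable continuum model of toluene at B3LYP-D3(BJ)/def2-SVP, in electronic energy, raises the barrier, counted from the reactant at its lowest located minimum, by 1.2 kcal/mol, while going from the gas phase to the SMD (solvation model based on density) continuum model of toluene at B3LYP-D3(BJ)/def2-SVP, in electronic energy, moves the barrier, counted from the reactant at its lowest located minimum, by 0.4 kcal/mol, which counts as about the same.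

The path closes with a 13.8 kcal/mol reaction energy in electronic energy between the minima at the two ends of the path at ωB97M-V/def2-TZVP//B3LYP-D3(BJ)/def2-SVP in the gas phase. Its counterpart is a 3.4 kcal/mol reaction energy in electronic energy between the minima at the two ends of the path at B3LYP-D3(BJ)/def2-SVP in the gas phase. The step also carries an 18.7 kcal/mol reaction energy in electronic energy between the separate, relaxed molecules of the two sides at ωB97M-V/def2-TZVP//B3LYP-D3(BJ)/def2-SVP in the gas phase. The blind forecast of 4.0 kcal/mol for the reaction energy in electronic energy between the separate, relaxed molecules of the two sides at ωB97M-V/def2-TZVP//B3LYP-D3(BJ)/def2-SVP in the gas phase came out 14.7 kcal/mol too low.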